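`COc1ccc([S@:1](=[O:8])[S:3][CH3:2])cc1>>COc1ccc([S:1][OH:8])cc1.[S:3]=[CH2:2]`

`N#C[S@:1]([S:3][CH3:2])=[O:8]>>[CH2:2]=[S:3].N#C[S:1][OH:8]`

Taken from left to right as drawn, the one reaction is a syn elimination of a thiosulfinate over five centres, giving a thiocarbonyl compound and a sulfenic acid and so is the other.

One group is changed between the two left-hand sides: S1 carries a 4-methoxyphenyl ring in the 4-methoxyphenyl member and a cyano group in the cyano member. On the left of each reaction stands a single molecule, in which S1 holds O8 by a double bond and is joined to S3 by a single bond, while S3 carries a methyl group with C2 as its carbon and H2 as one of its hydrogens. On the right of each stand two molecules. One is the sulfenic acid, in which O8 is bonded to S1 and to the former H2. The other is the thiocarbonyl compound, made up of S3, C2 and the two hydrogens left on C2. The changes are the same for both members: H2-O8 forms, H2-C2 breaks, S3-S1 breaks, C2-S3 rises to a double bond, and S1-O8 drops to a single bond. The changed group sits directly on S1, an atom whose bonds change, on both sides of each reaction, and on the right it belongs to the sulfenic acid. In the cyano member, the cyano carbon is the atom bonded to S1. In the 4-methoxyphenyl member, a ring carbon is bonded to S1, and the methoxy group stands further off, para to that carbon.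

What is compared throughout is the electronic reaction energy at B3LYP-D3(BJ)/def2-SVP; one definition serves both members: right-hand side less left-hand side, taken between the separate, relaxed molecules of the two sides; reaction energies are ranked with their signs, the more negative being the lower, and not ranked at 1.0 kcal/mol or less apart; the same structures, those optimised in the gas phase, are used in both media.

In the gas phase the reaction energy of the 4-methoxyphenyl member is 22.5 kcal/mol and that of the cyano member 10.8 kcal/mol; the two differ by 11.7 kcal/mol, with the cyano member the lower.

The 4-methoxyphenyl member has a reaction energy of 20.7 kcal/mol in a conductor-like polarizable continuum model of acetonitrile, the cyano member one of 7.4 kcal/mol; the difference comes to 13.3 kcal/mol, and the lower value belongs to the cyano member.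

On paper, the cyano member's reaction forwards and the 4-methoxyphenyl member's backwards add up to an exchange, whose energy is the cyano member's reaction energy less the 4-methoxyphenyl member's.

Putting the conductor-like model of acetonitrile in place of the gas phase shifts the 4-methoxyphenyl member's reaction energy by -1.8 kcal/mol and the cyano member's by -3.4 kcal/mol: the difference goes from -11.7 kcal/mol to -13.3 kcal/mol, a change of 1.6 kcal/mol.

The count for this class covers 64 pairs built from 51 reactions: 0.5 kcal/mol is the median size of a difference's change, 2.3 kcal/mol that of a reaction energy's shift; in eight pairs out of ten the change is 1.2 kcal/mol or less; of 52 pairs with a lower member in the gas phase, that member is still the lower in the conductor-like model of acetonitrile in 47, the other one in none, and the call is too close in 5; this pair is part of that count.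

In the case of one more pair from this class, take the difference in the conductor-like model of acetonitrile to be its value in the gas phase: within 1.2 kcal/mol of that value eight times out of ten; the lower member stays the lower in 47 of 52 pairs that can be ranked; single reaction energies are shifted at least twice as much, 2.3 kcal/mol against 0.5 kcal/mol in the median; agreement between the two settings is counted; the accuracy of the continuum model is a separate matter.

This pair's own difference changes by 1.6 kcal/mol between the two settings, outside the rule's 1.2 kcal/mol; in the gas phase as in the conductor-like model of acetonitrile, the lower reaction energy belongs to the cyano member.

How often such an estimate holds was counted on some computed cases of the class; for further cases it may hold less often.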